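A: Take the bonds in `C[C:2](/[CH:5]=[CH:9]/c1ccco1)=[N+:7]=[N-:1]>>C[C:2]1=[CH:5][C@H:9](c2ccco2)[N:1]=[N:7]1`. The one bond to make is C9-N1, and no bond breaks.

B: That is a single new sigma bond. What else has to change in the drawing?

A: C5-C2 rises to a double bond. C9-C5 drops to a single bond, and C2-N7 drops to a single bond. The reactant carries formal charges, plus on N7 and minus on N1, and the product carries none. The methyl group stands on C2 and the furan ring on C9, in both structures. The product has a five-membered ring made of C2, C5, C9, N1 and N7.

A: As drawn, from left to right, this step is a 1,5-electrocyclisation of a vinyldiazo compound to a 3H-pyrazole.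

B: Two questions, then. How high is the saddle point on the way from one structure to the other, and where does the product end up relative to the reactant? And how far does each answer differ from one level to the next?

A: The saddle point and the minima on both sides were optimised at B3LYP-D3(BJ)/def2-SVP, and every other level here is a single point on those geometries. The setting, unless another is named: electronic energy, B3LYP-D3(BJ)/def2-SVP, the gas phase, with a barrier measured from the minimum at the reactant end of the path. The calculation gives a 21.9 kcal/mol barrier at B3LYP-D3(BJ)/def2-SVP in the gas phase, in electronic energy, above the minimum at the reactant end of the path. For the step as a whole there is a -1.1 kcal/mol reaction energy at B3LYP-D3(BJ)/def2-SVP in the gas phase, in electronic energy, between the minima at the two ends of the path.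

B: Start with the same functional on the next basis set. What comes out on those geometries?

A: On those geometries there is a 21.4 kcal/mol barrier at B3LYP-D3(BJ)/def2-TZVP//B3LYP-D3(BJ)/def2-SVP in the gas phase, in electronic energy, above the minimum at the reactant end of the path. The two ends of the path are separated by a -1.6 kcal/mol reaction energy at B3LYP-D3(BJ)/def2-TZVP//B3LYP-D3(BJ)/def2-SVP in the gas phase, in electronic energy, between the minima at the two ends of the path. From B3LYP-D3(BJ)/def2-SVP to B3LYP-D3(BJ)/def2-TZVP//B3LYP-D3(BJ)/def2-SVP the barrier, counted from the minimum at the reactant end of the path, moves by 0.5 kcal/mol: the two values count as about the same; both barriers are in electronic energy in the gas phase.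

B: Now change the functional and keep that basis set. What are the two values then?

A: Next comes a 21.3 kcal/mol barrier at PBE0-D3(BJ)/def2-TZVP//B3LYP-D3(BJ)/def2-SVP in the gas phase, in electronic energy, above the minimum at the reactant end of the path. With it stands a -7.2 kcal/mol reaction energy at PBE0-D3(BJ)/def2-TZVP//B3LYP-D3(BJ)/def2-SVP in the gas phase, in electronic energy, between the minima at the two ends of the path. From B3LYP-D3(BJ)/def2-SVP to PBE0-D3(BJ)/def2-TZVP//B3LYP-D3(BJ)/def2-SVP the barrier, counted from the minimum at the reactant end of the path, moves by 0.6 kcal/mol: the two values count as about the same; both barriers are in electronic energy in the gas phase.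

B: There are two range-separated levels left. Take them one at a time, the one on the same basis set to begin with.

A: On the same geometries the calculation yields a 22.5 kcal/mol barrier at ωB97M-V/def2-TZVP//B3LYP-D3(BJ)/def2-SVP in the gas phase, in electronic energy, above the minimum at the reactant end of the path. The step itself carries a -12.0 kcal/mol reaction energy at ωB97M-V/def2-TZVP//B3LYP-D3(BJ)/def2-SVP in the gas phase, in electronic energy, between the minima at the two ends of the path. From B3LYP-D3(BJ)/def2-SVP to ωB97M-V/def2-TZVP//B3LYP-D3(BJ)/def2-SVP the barrier, counted from the minimum at the reactant end of the path, moves by 0.6 kcal/mol: the two values count as about the same; both barriers are in electronic energy in the gas phase.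

B: And the last one, which has a basis set of its own?

A: The saddle point there lies at a 23.1 kcal/mol barrier at ωB97X-D/6-311+G(d,p)//B3LYP-D3(BJ)/def2-SVP in the gas phase, in electronic energy, above the minimum at the reactant end of the path. The step comes with a -10.0 kcal/mol reaction energy at ωB97X-D/6-311+G(d,p)//B3LYP-D3(BJ)/def2-SVP in the gas phase, in electronic energy, between the minima at the two ends of the path. From B3LYP-D3(BJ)/def2-SVP to ωB97X-D/6-311+G(d,p)//B3LYP-D3(BJ)/def2-SVP the barrier, counted from the minimum at the reactant end of the path, rises by 1.2 kcal/mol; both barriers are in electronic energy in the gas phase.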